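Start with the bonds, and read them off the atom labels in `O=S(=O)(c1ccccc1)[CH:5]=[N+:2]=[N-:7].C[C:3]#[CH:4]>>C[C:3]1=[CH:4][C@@H:5](S(=O)(=O)c2ccccc2)[N:2]=[N:7]1`. C5-C4 and N7-C3 have to be made. The step drawn here, read from left to right, is a 1,3-dipolar cycloaddition of a diazo compound to an alkyne.

What do you see on the left? The diazo compound `[N-:7]=[N+:2]=[CH:5]S(=O)(=O)c1ccccc1` has a chain of three reacting atoms, C5, N2 and N7. C5 is double-bonded to N2, and N2 is double-bonded to N7. N2 carries a positive formal charge, and N7, at the end of the chain, carries a negative one. The alkyne `[CH:4]#[C:3]C` is propyne, and its reacting atoms are the two ends of the triple bond C4-C3.

What sits on those atoms? C5 bears one hydrogen and a phenylsulfonyl group, attached through sulfur; that sulfur also holds two oxygens and the phenyl ring. C4 bears one hydrogen. C3 bears the methyl group. N2 and N7 bear no substituent at all.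

Which end of the alkyne goes where? Follow the labels. C5-C4 forms between the sulfonyl-bearing carbon and the hydrogen-bearing end of the alkyne. N7-C3 forms between the terminal nitrogen and the methyl-bearing end.

And what happens to the bonds already there? C5-N2 drops to a single bond. C4-C3 drops to a double bond. N7 and N2 stay joined, and the product draws a double bond between them. No connection between two atoms is lost, so the drawn change is two new bonds and two drops in order.

Now walk around the product `C[C:3]1=[CH:4][C@@H:5](S(=O)(=O)c2ccccc2)[N:2]=[N:7]1`. The ring runs through C3, C4, C5, N2 and N7, and it carries no formal charges. C3 holds the methyl group and C4 its hydrogen. C5 is now a saturated carbon with four different neighbours: its hydrogen, the sulfonyl group, C4 and N2. It is drawn with one definite configuration.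

What about the structure between the two ends? At the saddle point, the reacting atoms form a ring of five atoms. How far have the two new bonds come there, and where does this step stand among its like?

At B3LYP-D3(BJ)/def2-SVP in the gas phase: electronic energies, counted from the complex of the two partners; a bond's progress is the share made of its change in Wiberg bond order between the path's two ends. The barrier comes to 18.8 kcal/mol, the reaction energy to -50.7 kcal/mol. The saddle point in numbers: C5-C4 2.22 Å (bond order 0.31) and N7-C3 2.38 Å (bond order 0.23). At the saddle point the two forming bonds have come 25% of their way on the mean; its class, 233 steps computed alike, has a median of 27%, with eight of ten from 23% to 30%: this step lies inside that span. Up to a reaction energy of -44.0 kcal/mol, their median, these steps make up the more downhill half, with saddle points at a median of 25%; the other half at 28%: in this class the bonds have come less far at the saddle points of the more downhill steps; this step is of the more downhill half. Over 87 classes computed alike the classes' saddle points lie at a median of 27% in the most downhill third of the classes, by their median reaction energies (-107.9 kcal/mol to -31.5 kcal/mol), of 39% in the middle third and of 51% in the third at the uphill end (-9.5 kcal/mol to +39.7 kcal/mol); this step's class, at -44.0 kcal/mol, stands in the first third; for related steps textbooks know this direction, the more downhill the earlier the saddle point, as the Hammond postulate. A next step of this step's class has 4 points to allow for around the class's median: eight of ten or more of its steps keep within that; less far the more downhill that next step is.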